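What does this step do to its bonds, `CC(=O)c1ccc([C:3]2=[CH:6][CH2:7][O:2][C:1](=O)[CH2:5]2)cc1>>CC(=O)c1ccc([C:3]([CH:6]=[CH2:7])=[CH2:5])cc1.O=[C:1]=[O:2]`, and what barrier does the calculation give for it?

Two bonds have to be broken, C5-C1 and C7-O2. C5-C3, C6-C7 and O2-C1, each a single bond in the reactant, rise to double bonds, and C3-C6 drops to a single bond. The step drawn here, read from left to right, is a retro-hetero-Diels-Alder loss of carbon dioxide from a 3,6-dihydro-2-pyranone to a diene.

Take the reactant, `CC(=O)c1ccc([C:3]2=[CH:6][CH2:7][O:2][C:1](=O)[CH2:5]2)cc1`, atom by atom. Its ring has six atoms: C1, O2, C7, C6, C3 and C5. C1 is the carbonyl carbon of a cyclic ester: it bears an unlabelled carbonyl oxygen and is joined to the ring oxygen O2 and to C5. C5 is a methylene group lying between C1 and C3. C7 is a second methylene group, lying between O2 and C6. C6 bears one hydrogen and is double-bonded to C3. C3 bears no hydrogen; its substituent outside the ring is a benzene ring, and that benzene ring carries an acetyl group at the para position. The benzene ring and the acetyl group appear unchanged on both sides of the arrow.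

The six-membered ring is gone on the right-hand side. In the open diene `[CH2:7]=[CH:6][C:3](=[CH2:5])c1ccc(C(C)=O)cc1`, C5 and C7 are terminal methylene ends on C3 and C6; C3 keeps the benzene ring with its acetyl group, and C6 keeps its one hydrogen. The other product is carbon dioxide, `O=[C:1]=[O:2]`, in which C1 bears O2 and the former carbonyl oxygen.

Electronic energies in the gas phase, barriers from the reactant at its lowest located minimum; both levels on geometries from B3LYP-D3(BJ)/def2-SVP. The barrier of this step: 38.5 kcal/mol at B3LYP/def2-SVP; 37.1 kcal/mol at B3LYP-D3(BJ)/def2-SVP; the move, -1.4 kcal/mol. Of its class 476 steps are computed alike: for them that move has a median of -1.0 kcal/mol, and eight of ten lie between -1.7 kcal/mol and -0.1 kcal/mol: this step lies inside that span. The barrier at B3LYP/def2-SVP with the class's median added came within 0.9 kcal/mol of the barrier at B3LYP-D3(BJ)/def2-SVP in eight of ten or more of these steps: allow for as much on a next step of the class. For this step the sum is 37.5 kcal/mol and the barrier at B3LYP-D3(BJ)/def2-SVP 37.1 kcal/mol: 0.4 kcal/mol apart, within the allowance.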